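I start from the drawing: `C1C[C:2](=[CH2:5])[C:6]1=[CH2:1].COC(=O)C[CH:3]=[O:7]>>COC(=O)C[C@H:3]1[CH2:1][C:6]2=[C:2](CC2)[CH2:5][O:7]1`. C1 and C5 are methylene ends. C1 sits on C6 and C5 sits on C2. C6 and C2 are neighbours in a four-membered ring. C3 is the aldehyde carbon, with O7 on it. One methylene links C3 to the ester group.

Which bonds must change? C1-C3 forms and C5-O7 forms. Two bonds form, so a ring closes through C1, C6, C2, C5, O7 and C3, six atoms in all. C6-C2 rises to a double bond. C1-C6 drops to a single bond. C2-C5 drops to a single bond. C3-O7 drops to a single bond.

The step drawn here, read from left to right, is a hetero-Diels-Alder reaction of a diene with a heterodienophile.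

How hard should this be? The forecaster reasoned that the four-membered ring would hold the diene in its reactive shape and that no conformational cost would be paid. It reasoned that the aldehyde would be only weakly activated, since the ester group stood one methylene removed from C3. It thought the match of the diene with the strong carbon-oxygen pi bond would be decent and unexceptional. It expected a barrier somewhat below that of an unactivated aldehyde.

For the reaction energy, the forecaster reasoned that trading two pi bonds for two sigma bonds would release energy. It expected two penalties: the double bond forced into the small ring and the strong aldehyde pi bond given up. It concluded that the result would be moderately downhill.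

I need an energy now. What follows is electronic energy at ωB97M-V/def2-TZVP on geometries from B3LYP-D3(BJ)/def2-SVP in the gas phase, with each barrier counted from the separated molecules, wherever nothing else is named. The calculation lands on a barrier that comes to 22.6 kcal/mol in electronic energy above the separated molecules at ωB97M-V/def2-TZVP//B3LYP-D3(BJ)/def2-SVP in the gas phase. On the height of the climb, the blind forecast of 24.0 kcal/mol for the barrier in electronic energy above the separated molecules at ωB97M-V/def2-TZVP//B3LYP-D3(BJ)/def2-SVP in the gas phase turned out 1.4 kcal/mol too high, which counts as a hit.

Now I ask where the count begins. A second count brings a barrier that comes to 29.5 kcal/mol in electronic energy above the complex of the two partners at ωB97M-V/def2-TZVP//B3LYP-D3(BJ)/def2-SVP in the gas phase. I also want the gap between the two zeros. Counted from the complex of the two partners the barrier in electronic energy at B3LYP-D3(BJ)/def2-SVP in the gas phase is 9.8 kcal/mol higher than counted from the separated molecules. The depth of the complex is no sharp number here: in a double-zeta basis close partners borrow each other's basis functions, and that lowers both the complex and the transition state by a few kcal/mol against the separated molecules.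

Next I keep the structures and change the method. On the geometries optimised at B3LYP-D3(BJ)/def2-SVP, the saddle point's and those of the minima on both sides, the barrier in electronic energy above the separated molecules in the gas phase comes to 16.3 kcal/mol at B3LYP-D3(BJ)/def2-SVP, 20.9 kcal/mol at B3LYP-D3(BJ)/def2-TZVP, 17.5 kcal/mol at PBE0-D3(BJ)/def2-TZVP, 19.6 kcal/mol at ωB97X-D/def2-SVP and 22.6 kcal/mol at ωB97M-V/def2-TZVP. I note the shifts one by one. Going from B3LYP-D3(BJ)/def2-SVP to B3LYP-D3(BJ)/def2-TZVP//B3LYP-D3(BJ)/def2-SVP, in electronic energy in the gas phase, raises the barrier, counted from the separated molecules, by 4.6 kcal/mol. Next, going from B3LYP-D3(BJ)/def2-SVP to ωB97X-D/def2-SVP//B3LYP-D3(BJ)/def2-SVP, in electronic energy in the gas phase, raises the barrier, counted from the separated molecules, by 3.3 kcal/mol. Last, going from B3LYP-D3(BJ)/def2-SVP to PBE0-D3(BJ)/def2-TZVP//B3LYP-D3(BJ)/def2-SVP, in electronic energy in the gas phase, raises the barrier, counted from the separated molecules, by 1.2 kcal/mol.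

Where does the step lead? I find a reaction energy of -16.7 kcal/mol in electronic energy between the minima at the two ends of the path at ωB97M-V/def2-TZVP//B3LYP-D3(BJ)/def2-SVP in the gas phase. I also have a reaction energy of -12.9 kcal/mol in electronic energy between the minima at the two ends of the path at B3LYP-D3(BJ)/def2-SVP in the gas phase. The calculation gives a reaction energy of -24.7 kcal/mol in electronic energy between the separate, relaxed molecules of the two sides at ωB97M-V/def2-TZVP//B3LYP-D3(BJ)/def2-SVP in the gas phase. The blind forecast of -18.0 kcal/mol for the reaction energy in electronic energy between the separate, relaxed molecules of the two sides at ωB97M-V/def2-TZVP//B3LYP-D3(BJ)/def2-SVP in the gas phase turned out 6.7 kcal/mol too high.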